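`Clc1ccc(-[n:3]2[n:9][n:5][c:4](-c3ccccc3)[n:6]2)cc1`

Study notes, tetrazole step. Start with what sits where. The ring has five atoms: N3, N9, N5, C4 and N6. N3 carries the chlorophenyl group, C4 carries the plain phenyl group, and N6 sits between those two atoms, bonded to both. N9 and N5 carry no group and are bonded to each other, with N9 on N3 and N5 on C4.

The full reaction as drawn: `Clc1ccc(-[n:3]2[n:9][n:5][c:4](-c3ccccc3)[n:6]2)cc1>>Clc1ccc([N-:3][N+:6]#[C:4]c2ccccc2)cc1.[N:9]#[N:5]`. As drawn, from left to right, this step is a loss of dinitrogen from a 2,5-disubstituted tetrazole to a nitrile imine.

Two ring bonds break, C4-N5 and N3-N9, so N9 and N5 leave as a pair. On the product side N9-N5 is drawn as a triple bond, and so is C4-N6, with a positive charge on N6 and a negative charge on N3.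

The forecaster reasoned that the products should lie clearly above the reactant. That should make the transition state late, with both breaking bonds already long. The phenyl group on C4 should stabilise the emerging nitrile carbon. The chlorophenyl group on N3 should delocalise the developing negative charge. The forecaster expected these two effects to lower the barrier somewhat. The forecaster reasoned that the two breaking bonds should differ. Breaking C4-N5 should let C4-N6 take on cyano character with help from the phenyl group, and it should leave a link at N3-N9 that would release dinitrogen easily. N3-N9 was thought to be part of a nitrogen chain reluctant to stretch until the nitrile character had developed. The forecaster expected C4-N5 to lengthen first and N3-N9 to follow. It expected a single concerted stage with one transition state.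

Now the path itself. By bond order is meant the Wiberg bond order in the IAO basis. Which bond goes first, C4-N5 or N3-N9? N3-N9 is half changed at 29% of the stretch of the path in which the bonds change. C4-N5 is half changed at 55% of that stretch. The blind forecast that C4-N5 would change before N3-N9 along the path does not hold: along the path N3-N9 changes before C4-N5.

Now for energies. What follows is electronic energy at B3LYP-D3(BJ)/def2-SVP in the gas phase wherever nothing else is named, with each barrier counted from the minimum at the reactant end of the path. For C4-N5 and N3-N9 on the climb, at 51% of the stretch of the path in which the bonds change the electronic energy at B3LYP-D3(BJ)/def2-SVP in the gas phase is 36.4 kcal/mol above the minimum at the reactant end of the path, with C4-N5 at 1.63 Å (bond order 0.74), N3-N9 at 2.16 Å (0.37).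

Where does the transition state lie? The transition state lies at 60% of the stretch of the path in which the bonds change. The blind forecast that the transition state would be late holds: judged by how far the bond changes have come, the transition state is late. The saddle point comes out with a barrier in electronic energy above the minimum at the reactant end of the path at B3LYP-D3(BJ)/def2-SVP in the gas phase that comes to 38.1 kcal/mol. Beside it stands a barrier in electronic energy above the minimum at the reactant end of the path at ωB97M-V/def2-TZVP//B3LYP-D3(BJ)/def2-SVP in the gas phase that comes to 46.6 kcal/mol. On the height of the barrier, the blind forecast of 40.0 kcal/mol for the barrier in electronic energy above the minimum at the reactant end of the path at B3LYP-D3(BJ)/def2-SVP in the gas phase came out 1.9 kcal/mol too high, which counts as a hit. The blind forecast that the path would run in one stage holds: the path has a single stage.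

Beyond the transition state, look at C4-N5 and N3-N9 once more: at 74% of the stretch of the path in which the bonds change the electronic energy at B3LYP-D3(BJ)/def2-SVP in the gas phase is 35.0 kcal/mol above the minimum at the reactant end of the path, with C4-N5 at 2.04 Å (bond order 0.26), N3-N9 at 2.32 Å (0.17). At 74% of that stretch the path is not yet at its end: the energy there lies 16.9 kcal/mol above the minimum at the product end of the path. The calculation gives a reaction energy of 18.1 kcal/mol in electronic energy between the minima at the two ends of the path at B3LYP-D3(BJ)/def2-SVP in the gas phase.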